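The methoxymethyl member is `COC[c:4]1o[cH:3][cH:2][cH:7]1.C[N:1]=[O:9]>>COC[C@@:4]12O[C@@H:3]([CH:2]=[CH:7]1)[O:9][N:1]2C`, and the ethyl member is `CC[c:4]1o[cH:3][cH:2][cH:7]1.C[N:1]=[O:9]>>CC[C@@:4]12O[C@@H:3]([CH:2]=[CH:7]1)[O:9][N:1]2C`. Taken from left to right as drawn, the one reaction is a hetero-Diels-Alder reaction of a diene with a heterodienophile and so is the other.

Both members have the same partner, nitrosomethane, with its methyl group on N1 and a double bond between N1 and O9, and both have a furan ring in which the ring oxygen joins C3 and C4. The left-hand side of each reaction holds two separate molecules; the right-hand side holds one bicyclic molecule. The right-hand side has two bonds that the left-hand side lacks: C4-N1 forms and C3-O9 forms. A ring of six atoms closes through C4, N1, O9, C3, C2 and C7. In the furan part, C4-C7 drops to a single bond, C2-C3 drops to a single bond, and C7-C2 rises to a double bond. N1-O9 drops to a single bond. The one group that is changed is the substituent on C4: the methoxymethyl member carries a methoxymethyl group there, the ethyl member an ethyl group. On the left-hand side this group sits on C4, a ring carbon bonded to the ring oxygen; on the right-hand side it sits on the same C4, which now bears N1 as well. It stands directly on an atom whose bonds change, and C3 lies across the ring oxygen from it.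

The same structures, optimised at B3LYP-D3(BJ)/def2-SVP, are used for both kinds of energy, and the harmonic frequencies come from that level; reaction energies are ranked with their signs, the more negative being the lower, and not ranked at 1.0 kcal/mol or less apart; one definition serves both members: right-hand side less left-hand side, taken between the separate, relaxed molecules of the two sides; the four reaction energies are computed at B3LYP-D3(BJ)/def2-SVP for the gas phase; in the free energies the temperature is 298.15 K and each molecule is an ideal gas at 1 atm; two molecules end as one in both reactions: translation and rotation are given up for vibration, a loss of entropy that the free energy counts and the electronic energy does not. The reaction energies in electronic energy are -5.2 kcal/mol (the methoxymethyl member) and -3.8 kcal/mol (the ethyl member): the methoxymethyl member is lower in reaction energy by 1.4 kcal/mol. The methoxymethyl member has a reaction energy of 12.7 kcal/mol in free energy, the ethyl member one of 13.9 kcal/mol; the methoxymethyl member's reaction energy is the lower of the two, by 1.2 kcal/mol. Run the ethyl member's reaction forwards and the methoxymethyl member's backwards, on paper: the energy of that exchange is the ethyl member's reaction energy less the methoxymethyl member's. On going from electronic energy to free energy the reaction energy of the methoxymethyl member shifts by +17.9 kcal/mol, the one of the ethyl member by +17.7 kcal/mol; the difference reads +1.4 kcal/mol in electronic energy and +1.2 kcal/mol in free energy and so changes by 0.2 kcal/mol. The count for this class covers 479 pairs built from 470 reactions: one reaction energy shifts by 18.9 kcal/mol and a pair's difference by 0.3 kcal/mol (median sizes); in eight pairs out of ten the difference changes by 0.7 kcal/mol at most; a lower member is named in electronic energy in 337 pairs; in free energy that member stays lower in 317, gives way in none, and the call is too close in 20; this pair was itself counted. Given a further pair from this class, no correction is applied: the difference in electronic energy is taken over in free energy, and eight times out of ten that misses by 0.7 kcal/mol or less; in 317 of the 337 ranked pairs the lower member stays the same; the 0.3 kcal/mol of a difference compares with 18.9 kcal/mol for a reaction energy on its own: at least double; the counts compare one setting with the other and give no verdict on the harmonic treatment. This pair: a change of 0.2 kcal/mol in the difference, within the 0.7 kcal/mol that covers eight pairs in ten; and the methoxymethyl member keeps the lower reaction energy from electronic energy to free energy.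

How often such an estimate holds was counted on some computed cases of the class; for further cases it may hold less often.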